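How high is the barrier of this step at each of two levels of theory, and what should I allow for on a next step of its class?

Let us begin with the groups around the reacting atoms in the drawn reaction, `C=[C:8]([O:7][CH3:9])[NH:3]N>>N[NH:3][CH3:9].C=[C:8]=[O:7]`: C8 carries a methylene end through a double bond and holds both O7 and N3, O7 carries the methyl carbon C9, and N3 carries one hydrogen and a terminal amino group. In this step, as in every member of its class, a carbon-nitrogen bond forms, a carbon-nitrogen bond breaks, a carbon-oxygen bond breaks and a carbon-oxygen single bond becomes a double bond; the members are steps that start from one molecule, all from two public data sets and recomputed here. For the class it counts which bonds change and which of them share an atom, nothing else in the molecule; no member has more than 10 non-hydrogen atoms.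

The reactant is one open-chain molecule, an alkene with a methoxy group and a hydrazine chain on the same carbon. In this step the methyl carbon changes partners: C9-O7 breaks and C9-N3 forms. N3-C8 breaks as well, and C8-O7 rises to a double bond. At the saddle point the reacting atoms C9, N3, C8 and O7 form a ring of four atoms. Two molecules come away: methylhydrazine, whose N3 now bears the methyl group, and ketene, whose C8 now bears the methylene carbon and O7 alone.

Gas phase, electronic energies, barriers from the minimum at the reactant end of the path; the geometries come from B3LYP-D3(BJ)/def2-SVP. The barrier of this step: 65.0 kcal/mol at B3LYP/def2-SVP; 64.2 kcal/mol at B3LYP-D3(BJ)/def2-SVP; the move, -0.8 kcal/mol. In its class, 128 steps computed alike, the same change comes to -0.9 kcal/mol in the median and to between -2.0 kcal/mol and -0.4 kcal/mol in eight of ten: this step lies inside that span. Here the allowance outweighs the class's median move, -0.9 kcal/mol; take the barrier at B3LYP/def2-SVP of a next step computed alike and add the median of its class; the barrier at B3LYP-D3(BJ)/def2-SVP should lie within 1.1 kcal/mol of that: eight of ten or more of the counted steps lay inside. Left as it stands, this step's 65.0 kcal/mol at B3LYP/def2-SVP lies 0.8 kcal/mol from its barrier at B3LYP-D3(BJ)/def2-SVP; the class's median added gives a sum of 64.1 kcal/mol, 0.1 kcal/mol away: within the allowance. The 128 steps counted include this step.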